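`O=[c:1]1[o:2][n:5][c:7](-[c:6]2ccccc2Br)[o:4]1>>O=[C:1]=[O:2].Brc1cccc[c:6]1[N:5]=[C:7]=[O:4]`

`O=[c:1]1[o:2][n:5][c:7](-[c:6]2ccccc2Cc2ccccc2)[o:4]1>>O=[C:1]=[O:2].c1ccc(Cc2cccc[c:6]2[N:5]=[C:7]=[O:4])cc1`

The two reactions drawn here belong to one class: read from left to right, each is a loss of carbon dioxide from a dioxazolone to an isocyanate (the Lossen type).

The bromo member and the benzyl member differ in one group: the substituent on the benzene ring attached to the heterocycle, which is a bromine atom in the bromo member and a benzyl group, a methylene bridge to a second phenyl ring, in the benzyl member. Each reactant contains a five-membered ring of two carbons, two oxygens and one nitrogen. Its ring atoms run C1, O2, N5, C7, O4 and back to C1. C1 carries an exocyclic oxygen by a double bond, and C7 carries the benzene ring through C6. The bonds that change are the same in both members. C6-N5 forms, while C6-C7, N5-O2 and C1-O4 break. C7-O4 rises to a double bond, and O2-C1 does likewise. The varied group stands on the ring carbon adjacent to C6. That carbon neither gains nor loses a bond, so the group sits next to a reacting atom and is itself outside the set of reacting atoms. Each reaction gives carbon dioxide, built from C1, O2 and the exocyclic oxygen, and an aryl isocyanate, in which C6 bears N5 and the chain continues through C7 to O4. The bromine atom or benzyl group stays on the carbon adjacent to C6 in that product.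

The zero of both barriers is the reactant at its lowest located minimum; no lower barrier is named where the two lie within 1.0 kcal/mol; one set of geometries, from the gas phase, serves both media; all barriers here are electronic energies from one level, B3LYP-D3(BJ)/def2-SVP.

In the gas phase the barrier is 38.8 kcal/mol for the bromo member and 38.3 kcal/mol for the benzyl member: 0.5 kcal/mol apart, and so too close to call.

The bromo member's barrier stands at 38.5 kcal/mol and the benzyl member's at 37.1 kcal/mol in a conductor-like polarizable continuum model of acetonitrile; the benzyl member's is the lower by 1.4 kcal/mol.

From the gas phase to the conductor-like model of acetonitrile the bromo member's barrier moves by -0.3 kcal/mol and the benzyl member's by -1.2 kcal/mol; taken as the benzyl member's barrier less the bromo member's, the gap is -0.5 kcal/mol in the gas phase and -1.4 kcal/mol in the conductor-like model of acetonitrile, a move of 0.9 kcal/mol.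

For the 269 pairs counted in this class, which 190 reactions make up, 0.7 kcal/mol is the median size of a barrier's move and 0.4 kcal/mol that of a gap's; eight of ten gaps move by 0.9 kcal/mol or less; among the 63 pairs with a called gap in the gas phase the order is the same in the conductor-like model of acetonitrile for 51, the other way round for none and too close to call for 12; this pair is one of those counted.

Should a further pair of this class come up, the gap in the gas phase stands for the gap in the conductor-like model of acetonitrile, give or take 0.9 kcal/mol in eight cases of ten; a barrier by itself moves by 0.7 kcal/mol in the median, more than a gap (0.4 kcal/mol) but less than twice as far; the 0.9 kcal/mol comes from the spread of the gaps' moves and holds nothing of the error of the continuum model.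

Here the gap moves by 0.9 kcal/mol and so lies within the 0.9 kcal/mol that eight of ten keep; the order of the two is too close to call in the gas phase and called in the conductor-like model of acetonitrile, with the benzyl member the lower.

How often such an estimate holds was counted on some computed cases of the class; for further cases it may hold less often.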